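`C[C:6](C)=[N+:7]=[N-:5].FC(F)[C:3]#[CH:9]>>C[C:6]1(C)[N:7]=[N:5][CH:9]=[C:3]1C(F)F`

`C[C:6](C)=[N+:7]=[N-:5].COC(=O)C[C:3]#[CH:9]>>COC(=O)C[C:3]1=[CH:9][N:5]=[N:7][C:6]1(C)C`

Taken from left to right as drawn, the one reaction is a 1,3-dipolar cycloaddition of a diazo compound to an alkyne and so is the other.

The difluoromethyl member and the (methoxycarbonyl)methyl member start from the same diazo compound, with two methyl groups on C6 and the nitrogens N7 and N5 in a chain behind it. Each also has an alkyne on the left-hand side, with C3 triply bonded to C9 and a hydrogen on C9. On the left, N7 carries a formal plus charge and N5 a formal minus charge. The right-hand side of each reaction holds one neutral molecule with a ring of five atoms: C6, N7, N5, C9 and C3. Two bonds are new there, C6-C3 and N5-C9, and each joins an end of the diazo compound to an alkyne carbon. C6-N7 drops to a single bond. C3-C9, a triple bond on the left, is a double bond on the right. The one change from member to member is the group on C3. In the difluoromethyl member, C3 carries a carbon bearing two fluorines and a hydrogen. In the (methoxycarbonyl)methyl member, C3 carries a methylene carbon, and the ester group stands on that methylene, one atom away from C3. On both sides of each reaction, the group is attached directly to C3, an atom whose bonds change.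

What is compared throughout is the electronic reaction energy at B3LYP-D3(BJ)/def2-SVP; both reaction energies are defined alike: the difference between the separate, relaxed molecules of the two sides, with the left-hand side subtracted; which member has the lower, that is the more negative, reaction energy is said only for differences above 1.0 kcal/mol; the structures of reactants and products were optimised once, in the gas phase, and both media use them.

The reaction energies in the gas phase are -61.7 kcal/mol (the difluoromethyl member) and -58.5 kcal/mol (the (methoxycarbonyl)methyl member); the difluoromethyl member's reaction energy is the lower of the two, by 3.2 kcal/mol.

In a conductor-like polarizable continuum model of acetonitrile the difluoromethyl member shows a reaction energy of -62.1 kcal/mol, the (methoxycarbonyl)methyl member one of -58.5 kcal/mol; the difference comes to 3.6 kcal/mol, and the lower value belongs to the difluoromethyl member.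

The difference, the (methoxycarbonyl)methyl member's reaction energy less the difluoromethyl member's, is what a formal exchange would cost or give: the (methoxycarbonyl)methyl member's reaction forwards together with the difluoromethyl member's backwards.

The step from the gas phase to the conductor-like model of acetonitrile changes the reaction energy of the difluoromethyl member by -0.4 kcal/mol and that of the (methoxycarbonyl)methyl member by 0.0 kcal/mol; with its sign, the difference is +3.2 kcal/mol before and +3.6 kcal/mol after the change, 0.4 kcal/mol apart.

The count for this class covers 329 pairs built from 315 reactions: signs aside, the median is 1.0 kcal/mol for a reaction energy's shift and 0.6 kcal/mol for a difference's change, and 1.6 kcal/mol bounds the change in eight pairs out of ten; of 261 pairs with a lower member in the gas phase, that member is still the lower in the conductor-like model of acetonitrile in 227, the other one in none, and the call is too close in 34; this pair is part of that count.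

For one more pair from the class, estimate the difference in the conductor-like model of acetonitrile by the one in the gas phase; eight times out of ten the two lie within 1.6 kcal/mol; the lower member stays the lower in 227 of 261 pairs that can be ranked; one reaction energy alone shifts by 1.0 kcal/mol in the median, more than the 0.6 kcal/mol of a difference but short of double; what is measured is the change of medium, not the error of the continuum model.

Carried over unchanged, this pair's difference would be off by 0.4 kcal/mol, within the 1.6 kcal/mol allowed; the ranking is the same both times: the difluoromethyl member lies lower in the gas phase and in the conductor-like model of acetonitrile.

How often such an estimate holds was counted on some computed cases of the class; for further cases it may hold less often.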